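`Br[c:3]1[n:11][n:1][cH:6][n:10][n:9]1.C[C:7]#[CH:4]>>C[C:7]1=[CH:4][C@:3]2(Br)[N:11]=[N:1][C@H:6]1[N:10]=[N:9]2`

`CC[c:3]1[n:11][n:1][cH:6][n:10][n:9]1.C[C:7]#[CH:4]>>CC[C@:3]12[N:11]=[N:1][C@H:6]([N:10]=[N:9]1)[C:7](C)=[CH:4]2`

One class holds both reactions shown: taken from left to right as drawn, either one is a Diels-Alder reaction of an azine with an alkyne.

One swap between the two: the bromo member has a bromine atom on C3 where the ethyl member has an ethyl group. Left-hand side of each: a six-membered ring running C3, N11, N1, C6, N10, N9, plus propyne, whose triple bond joins C7, the carbon carrying the methyl group, to C4. Right-hand side of each: one bicyclic molecule, with C3 and C6 as bridgeheads and three two-atom bridges between them, N11-N1, N9-N10 and C4-C7. Bonds the right-hand side has and the left-hand side lacks: C3-C4 and C6-C7, so two bonds form, joining the alkyne carbons to the ring. No link between two atoms is gone. The rest is change of bond type: C4-C7 is triple on the left and double on the right; N9-N10 and N11-N1 rise to double bonds; C3-N9, C3-N11, N1-C6 and N10-C6 drop to single bonds. The swapped group sits directly on C3, an atom whose bonds change: on a ring carbon on the left, on a bridgehead on the right.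

Structures are not part of the comparison: reactants and products are those of B3LYP-D3(BJ)/def2-SVP, and so are the harmonic frequencies; one definition serves both members: right-hand side less left-hand side, taken between the separate, relaxed molecules of the two sides; the level B3LYP-D3(BJ)/def2-SVP and the gas phase are common to the four reaction energies; a difference of 1.0 kcal/mol or less is too close to call; above that, the lower reaction energy is the more negative or less positive one; free energy is meant at 298.15 K, with each molecule as an ideal gas at 1 atm; a product that is one molecule has less free motion than the two reactants had, and only the free energy counts that loss of entropy.

In electronic energy the bromo member shows a reaction energy of -39.5 kcal/mol, the ethyl member one of -39.4 kcal/mol; neither is named as the lower, since 0.1 kcal/mol is too close to call.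

The bromo member's reaction energy in free energy amounts to -23.7 kcal/mol, the ethyl member's to -22.2 kcal/mol: a difference of 1.5 kcal/mol, and the bromo member lies lower.

Subtracting the bromo member's reaction energy from the ethyl member's gives the energy of a formal exchange: the ethyl member's reaction forwards, the bromo member's backwards.

From electronic energy to free energy, +15.8 kcal/mol is the shift of the bromo member's reaction energy and +17.2 kcal/mol that of the ethyl member's; that takes the difference from +0.1 kcal/mol to +1.5 kcal/mol: a change of 1.4 kcal/mol.

Within the class (100 counted pairs from 84 reactions), by size, reaction energies shift by 16.9 kcal/mol in the median and differences change by 1.0 kcal/mol; eight in ten differences change by no more than 1.6 kcal/mol; a lower member can be named in electronic energy in 82 pairs: in free energy the same member is lower in 77, the other in none, and the call is too close in 5; this pair was itself counted for the class.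

For one more pair from the class, take the difference in free energy to be its value in electronic energy: within 1.6 kcal/mol of that value eight times out of ten; of the 82 ranked pairs the ranking survives in 77; a difference changes by 1.0 kcal/mol in the median, a reaction energy on its own shifts by 16.9 kcal/mol: at least twice as much; agreement between the two settings is counted; the accuracy of the harmonic treatment is a separate matter.

In this pair the difference changes by 1.4 kcal/mol, within the rule's 1.6 kcal/mol; no ranking can be given in electronic energy; in free energy the bromo member is the lower.

How often such an estimate holds was counted on some computed cases of the class; for further cases it may hold less often.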